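I start with the drawing. `C[N:6]=[N+:3]=[N-:8]` is a chain of three nitrogens. N6 carries a methyl group, N3 sits in the middle, and N8 stands bare at the other end. `CCOC(=O)C[C:5]#[CH:1]` has a triple bond between C1 and C5. C1 carries a hydrogen. C5 carries a methylene, and that methylene carries the ethyl ester group. So C5 is the substituted carbon, N6 is the substituted nitrogen, and N8 is the terminal one.

Each end of the chain has to bond to one carbon of the triple bond. That leaves two pairings, and I write both down. One pairs N8 with C5 and N6 with C1: `C[N:6]=[N+:3]=[N-:8].CCOC(=O)C[C:5]#[CH:1]>>CCOC(=O)C[c:5]1[n:8][n:3][n:6](C)[cH:1]1`. The other pairs N6 with C5 and N8 with C1: `C[N:6]=[N+:3]=[N-:8].CCOC(=O)C[C:5]#[CH:1]>>CCOC(=O)C[c:5]1[n:6](C)[n:3][n:8][cH:1]1`. Each pairing forms two bonds and closes a five-membered ring. The products differ in where the groups land. In `CCOC(=O)C[c:5]1[cH:1][n:6](C)[n:3][n:8]1` the methyl-bearing N6 is bonded to C1, the ring carbon with the hydrogen. In `CCOC(=O)C[c:5]1[cH:1][n:8][n:3][n:6]1C` N6 is bonded to C5, so the methyl group and the methylene stand on neighbouring ring atoms.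

Three things are open. How long are the new bonds at each transition state? How high is each barrier above the separated molecules? What separates the two transition states?

I take the substituted carbon at terminal nitrogen path now. Its reacting atoms form a ring of five atoms at the transition state. The optimised structure has N6-C1 at 2.18 Å and N8-C5 at 2.21 Å at the transition state of the substituted carbon at terminal nitrogen path. Now I go to the other pairing. N8-C1 at the transition state of the substituted carbon at substituted nitrogen path, 2.10 Å, is shorter than N6-C5, 2.24 Å.

Both paths leave from the same two molecules. That gives me one common zero, and I can ask for the heights. I fix the convention: unless something else is named, an energy here is an electronic energy at ωB97M-V/def2-TZVP on geometries from B3LYP-D3(BJ)/def2-SVP in the gas phase and a barrier is counted from the separated molecules. Which pairing has the lower barrier, and by how much? Going from the substituted carbon at terminal nitrogen path to the substituted carbon at substituted nitrogen path lowers the barrier in electronic energy above the separated molecules at ωB97M-V/def2-TZVP//B3LYP-D3(BJ)/def2-SVP in the gas phase by 2.2 kcal/mol, from 19.5 kcal/mol to 17.3 kcal/mol. I write the outcome down plainly: the substituted carbon at substituted nitrogen path is favoured over the substituted carbon at terminal nitrogen path, of the paths computed.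

Now I look at what sets the two transition states apart. I fix my measures: the bond orders are of Wiberg's kind, in the IAO basis and the charges are IAO charges, at B3LYP-D3(BJ)/def2-SVP. Where do the saddle points stand along their paths? The transition state is early in both paths. Does one new bond run ahead on the pairing of N8 with C5? At the transition state of the substituted carbon at terminal nitrogen path, N6-C1 and N8-C5 are about equally far along. And on the pairing of N8 with C1? At the transition state of the substituted carbon at substituted nitrogen path, N8-C1 and N6-C5 are about equally far along.

Next I read the charges, atom by atom, beginning with the methyl-bearing nitrogen. The charge on N6 at the transition state of the substituted carbon at terminal nitrogen path, -0.19 e, is more positive than that at the transition state of the substituted carbon at substituted nitrogen path, -0.22 e. The terminal nitrogen comes next. The charge on N8 at the transition state of the substituted carbon at terminal nitrogen path, -0.18 e, and that at the transition state of the substituted carbon at substituted nitrogen path, -0.16 e, are about the same. At the carbons, the calculation has C1 with a charge of -0.19 e at the transition state of the substituted carbon at terminal nitrogen path and C5 with a charge of -0.04 e. The other path shows C1 with a charge of -0.22 e at the transition state of the substituted carbon at substituted nitrogen path and C5 with a charge of 0.00 e.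

What about the products? The reaction energy in electronic energy between the separate, relaxed molecules of the two sides at ωB97M-V/def2-TZVP//B3LYP-D3(BJ)/def2-SVP in the gas phase on the substituted carbon at terminal nitrogen path, -78.3 kcal/mol, and that on the substituted carbon at substituted nitrogen path, -77.4 kcal/mol, are about the same. One more pair of barriers remains to set side by side. The barrier in electronic energy above the separated molecules at B3LYP-D3(BJ)/def2-SVP in the gas phase on the substituted carbon at substituted nitrogen path, 10.7 kcal/mol, is lower than that on the substituted carbon at terminal nitrogen path, 14.1 kcal/mol.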